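Notes to self, reading the groups at the reacting atoms straight off the drawing: `O=[N+]([O-])c1cccc(/[CH:7]=[CH:5]/[CH2:1][S:9][C:3]#[N:4])c1>>O=[N+]([O-])c1cccc([C@@H:7]([N:4]=[C:3]=[S:9])[CH:5]=[CH2:1])c1`. On the left, C7 carries one hydrogen and the aryl ring, whose nitro group stands meta to C7. C5 carries one hydrogen, and C1 is a methylene carbon bonded to S9. S9 bears the cyano group, made up of C3 and N4.

As drawn, from left to right, this step is a [3,3]-sigmatropic rearrangement of an allylic cyanate or thiocyanate to an isocyanate or isothiocyanate.

The left molecule is an allylic thiocyanate with an E double bond between C7 and C5. The right molecule is an allylic isothiocyanate, with N4 on C7 and a vinyl group whose methylene end is C1.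

Now the bond changes. N4-C7 forms, and S9-C1 breaks. C1-C5 rises to a double bond, and C5-C7 drops to a single bond. C3-S9 rises to a double bond. N4-C3 is drawn triple on the left and double on the right, which leaves C3 as the central carbon of a linear-drawn nitrogen-carbon-sulfur chain. At the saddle point, the reacting atoms form a ring of six atoms: C1, C5, C7, N4, C3 and S9.

C7 is a stereocentre in the right molecule, bonded to hydrogen, the aryl ring, N4 and C5, and its configuration is drawn as one definite form. The left molecule has no stereocentre.

No structure was relaxed in a solvent model: each such model acts on the gas-phase geometries as they are; barriers are told in electronic energy, at B3LYP-D3(BJ)/def2-SVP; every barrier is taken from the reactant at its lowest located minimum. This step has a barrier of 19.0 kcal/mol in a conductor-like polarizable continuum model of acetonitrile and one of 18.0 kcal/mol in the SMD (solvation model based on density) continuum model of acetonitrile; the shift with the change of model is -1.0 kcal/mol. Among the steps counted for the class, 384 in all, this change of model moves the barrier by -0.7 kcal/mol in the median; -1.3 kcal/mol to -0.3 kcal/mol covers eight of ten steps; this step belongs to those counted and lies within that span. With a further step of the class in view, the estimate of the barrier in the SMD model of acetonitrile is the value in the conductor-like model of acetonitrile less 0.7 kcal/mol, the margin being 0.6 kcal/mol, the span's greatest distance from the median; the margin is as wide as the shift scatters in the class and says nothing of a model's accuracy; more than half of the median shift is margin here (0.6 kcal/mol of 0.7 kcal/mol): the direction carries to a further step, the size much less so. Carried out on this step, the rule gives 19.0 kcal/mol less 0.7 kcal/mol, that is 18.3 kcal/mol, beside 18.0 kcal/mol computed in the SMD model of acetonitrile; the two lie 0.3 kcal/mol apart, inside the margin; had nothing been taken off, 1.0 kcal/mol would lie between the two. On the same geometries the more reliable ωB97M-V/def2-TZVP puts this step's gas-phase barrier 8.6 kcal/mol higher than B3LYP-D3(BJ)/def2-SVP does.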